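Question: how high is the barrier of the step `O=C/[C:9](=[CH:3]\CCC[CH:1]=[CH2:4])[CH:2]=[CH2:6]>>O=C[C:9]1=[CH:2][CH2:6][CH2:4][C@@H:1]2CCC[C@@H:3]21`, and how far does that number differ from one level of theory to another?

The aldehyde group sits on C9, and C9 also carries the vinyl group made of C2 and C6. C9 is double-bonded to C3, which bears a chain of three methylene groups. That chain ends at C1, and C1 is double-bonded to the methylene end C4. C6 is a methylene end as well. The four carbons C3, C9, C2 and C6 make up the diene, with the aldehyde group on its inner carbon C9. C1 and C4 make up the other double bond, tied to the diene at C3 through the chain. Two bonds form: C3-C1 and C6-C4. C9-C2 rises to a double bond, and C3-C9, C2-C6 and C1-C4 each drop to a single bond. The aldehyde group stays on C9 in the product. The product as drawn has a six-membered ring fused to a five-membered ring, and the chain is part of the latter. The step drawn here, read from left to right, is an intramolecular Diels-Alder reaction. The saddle point of this step has a cis ring fusion.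

The saddle point and the minima on both sides were optimised at B3LYP-D3(BJ)/def2-SVP, and every other level is a single point on those geometries. Two questions are open. What does a change of basis set do to the barrier, and what does a change of functional do? What follows is electronic energy at B3LYP-D3(BJ)/def2-SVP in the gas phase, with each barrier counted from the reactant at its lowest located minimum, wherever nothing else is named. Keeping the geometry's own functional and changing the basis set, from B3LYP-D3(BJ)/def2-SVP to B3LYP-D3(BJ)/def2-TZVP//B3LYP-D3(BJ)/def2-SVP the barrier, counted from the reactant at its lowest located minimum, rises by 1.6 kcal/mol; both barriers are in electronic energy in the gas phase. Turning to a second functional, from B3LYP-D3(BJ)/def2-SVP to M06-2X/6-31G(d)//B3LYP-D3(BJ)/def2-SVP the barrier, counted from the reactant at its lowest located minimum, rises by 1.3 kcal/mol; both barriers are in electronic energy in the gas phase. With that same functional and another basis set, from B3LYP-D3(BJ)/def2-SVP to M06-2X/def2-TZVP//B3LYP-D3(BJ)/def2-SVP the barrier, counted from the reactant at its lowest located minimum, rises by 3.3 kcal/mol; both barriers are in electronic energy in the gas phase. A third functional closes the series, and from B3LYP-D3(BJ)/def2-SVP to ωB97M-V/def2-TZVP//B3LYP-D3(BJ)/def2-SVP the barrier, counted from the reactant at its lowest located minimum, rises by 4.1 kcal/mol; both barriers are in electronic energy in the gas phase.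

Now the barriers themselves, in the same order of levels. In the calculation, the barrier in electronic energy above the reactant at its lowest located minimum in the gas phase, always with the saddle point and the minima on both sides as optimised at B3LYP-D3(BJ)/def2-SVP, comes to 17.6 kcal/mol at B3LYP-D3(BJ)/def2-SVP, 19.2 kcal/mol at B3LYP-D3(BJ)/def2-TZVP, 18.9 kcal/mol at M06-2X/6-31G(d), 20.9 kcal/mol at M06-2X/def2-TZVP and 21.7 kcal/mol at ωB97M-V/def2-TZVP.

What remains is the energy of the whole step, from the reactant to the ring product. The geometry's own level yields a reaction energy of -41.8 kcal/mol between the reactant and the product, each at its lowest located minimum, in electronic energy at B3LYP-D3(BJ)/def2-SVP in the gas phase. With the other basis set, the same functional yields a reaction energy of -37.0 kcal/mol between the reactant and the product, each at its lowest located minimum, in electronic energy at B3LYP-D3(BJ)/def2-TZVP//B3LYP-D3(BJ)/def2-SVP in the gas phase. The second functional yields a reaction energy of -47.9 kcal/mol between the reactant and the product, each at its lowest located minimum, in electronic energy at M06-2X/6-31G(d)//B3LYP-D3(BJ)/def2-SVP in the gas phase, and with its other basis set a reaction energy of -43.2 kcal/mol between the reactant and the product, each at its lowest located minimum, in electronic energy at M06-2X/def2-TZVP//B3LYP-D3(BJ)/def2-SVP in the gas phase. The third functional yields a reaction energy of -45.6 kcal/mol between the reactant and the product, each at its lowest located minimum, in electronic energy at ωB97M-V/def2-TZVP//B3LYP-D3(BJ)/def2-SVP in the gas phase.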